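Question: by how much does the computed barrier of this rearrangement differ from one level of theory to another when the structures are kept the same?

Two bonds carry the step in `CO[C:3](=[CH2:9])[O:8][CH2:1]/[CH:7]=[CH:2]/C(F)F>>CO[C:3]([CH2:9][C@H:2](C(F)F)[CH:7]=[CH2:1])=[O:8]`. C9-C2 forms, and O8-C1 breaks. The drawn structures show what the other four bonds of the reacting chain do. C3-O8 rises to a double bond, which turns the ketene acetal carbon C3 of `CO[C:3](=[CH2:9])[O:8][CH2:1]/[CH:7]=[CH:2]/C(F)F` into the ester carbon of `CO[C:3]([CH2:9][C@H:2](C(F)F)[CH:7]=[CH2:1])=[O:8]`. C1-C7 rises to a double bond and gives the vinyl group of the product. C9-C3 drops to a single bond, and C7-C2 drops to a single bond. C2 bears the difluoromethyl group and becomes a stereocentre with four different neighbours. At the saddle point the reacting atoms C9, C3, O8, C1, C7 and C2 form a ring of six atoms in a boat shape. The saddle point and the minima on both sides were optimised at B3LYP-D3(BJ)/def2-SVP in the gas phase; each other level enters as a single point on those structures.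

How high is the barrier at each level, and which way does each change of level take it? One convention comes beforehand: unless something else is named, an energy here is an electronic energy at B3LYP-D3(BJ)/def2-SVP in the gas phase, and a barrier is counted from the reactant at its lowest located minimum.

The shifts are taken with the levels in the order of their names. Set against B3LYP-D3(BJ)/def2-SVP, B3LYP/6-31G(d)//B3LYP-D3(BJ)/def2-SVP moves the barrier, counted from the reactant at its lowest located minimum, by 0.7 kcal/mol, which counts as about the same, both in electronic energy in the gas phase. With the dispersion-corrected variant in that basis set, the calculation has this result: set against B3LYP-D3(BJ)/def2-SVP, B3LYP-D3(BJ)/6-31G(d)//B3LYP-D3(BJ)/def2-SVP lowers the barrier, counted from the reactant at its lowest located minimum, by 1.8 kcal/mol, both in electronic energy in the gas phase. For the remaining level, set against B3LYP-D3(BJ)/def2-SVP, M06-2X/def2-TZVP//B3LYP-D3(BJ)/def2-SVP raises the barrier, counted from the reactant at its lowest located minimum, by 6.5 kcal/mol, both in electronic energy in the gas phase.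

Now the barriers themselves, in the same order: keeping the structures of the saddle point and of the minima on both sides as B3LYP-D3(BJ)/def2-SVP gave them, the barrier in electronic energy above the reactant at its lowest located minimum in the gas phase is 23.0 kcal/mol at B3LYP-D3(BJ)/def2-SVP, 23.7 kcal/mol at B3LYP/6-31G(d), 21.2 kcal/mol at B3LYP-D3(BJ)/6-31G(d) and 29.5 kcal/mol at M06-2X/def2-TZVP.

What does the step release? On the geometry's own level the calculation gives a -36.3 kcal/mol reaction energy in electronic energy between the separate, relaxed molecules of the two sides at B3LYP-D3(BJ)/def2-SVP in the gas phase. Next stands a -36.6 kcal/mol reaction energy in electronic energy between the separate, relaxed molecules of the two sides at B3LYP/6-31G(d)//B3LYP-D3(BJ)/def2-SVP in the gas phase. The third level yields a -37.2 kcal/mol reaction energy in electronic energy between the separate, relaxed molecules of the two sides at B3LYP-D3(BJ)/6-31G(d)//B3LYP-D3(BJ)/def2-SVP in the gas phase. The fourth value is a -34.1 kcal/mol reaction energy in electronic energy between the separate, relaxed molecules of the two sides at M06-2X/def2-TZVP//B3LYP-D3(BJ)/def2-SVP in the gas phase.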